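The forecaster could see the two drawn structures, the list of bonds that change, and the method to be used; it could see no energy, no distance and no bond order from the calculation. The reactant `C=[C:9]=[C:3](O)[CH:2]=[O:8]` carries an aldehyde group, C2 and O8, on C3, which also bears a hydroxyl group and is one end of an allene whose central carbon is C9. In the product `C=[C:9]1[O:8][CH:2]=[C:3]1O` the atoms C9, O8, C2 and C3 make up a ring of four atoms, and the outer methylene end of the allene remains as a double bond outside that ring. The new bond C9-O8 forms. C3-C9 drops to a single bond, C3-C2 rises to a double bond, and C2-O8 drops to a single bond.

The forecaster pictured the step as a four-electron ring closure of a conjugated chain that ends in oxygen. The forecaster judged that the small ring, holding an oxygen atom and two double bonds at or in it, would be a costly arrangement next to the conjugated open chain. The forecaster concluded that the closure should cost energy overall. A closure of that kind, it reasoned, should have its transition state toward the product side, late on the path. The forecaster inferred that C9-O8 would then already be fairly short at the saddle point. On the height of the barrier, the forecaster thought that the hydroxyl group on C3 might ease the closure somewhat, and it thought that the pulling of O8 away from that hydroxyl group would cancel the help. The forecaster held that the allene carbon C9 should be ready to bond, but it expected the cost of the small ring to decide the matter. A high barrier was therefore expected.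

The located saddle point has the reacting atoms in a ring of four, and the calculation gives it a single imaginary frequency of 723i cm-1. The geometry at that point shows a C9-O8 distance of 1.94 Å at the transition state, and at the end of the closure the calculation gives a C9-O8 distance of 1.41 Å at the product end of the path. For what follows, bond orders are Wiberg bond orders in the IAO basis and charges are IAO charges, at B3LYP-D3(BJ)/def2-SVP. The calculation gives a C9-O8 bond order of 0.51 at the transition state, and C9-O8 has covered 48% of the way to its product bond order. Around the rest of the ring it finds a C3-C9 bond order of 1.30, a C3-C2 bond order of 1.34 and a C2-O8 bond order of 1.41. As for the course of these changes, along the path the bonds change in one stage. The charges at the two atoms being joined come next. The calculation starts from C9 with a charge of 0.02 e at the reactant end of the path and O8 with a charge of -0.36 e. At the saddle point it gives C9 with a charge of 0.19 e at the transition state and O8 with a charge of -0.39 e.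

The question of height remains, and here energies are given in electronic energy at ωB97M-V/def2-TZVP//B3LYP-D3(BJ)/def2-SVP in the gas phase, unless something else is named, and a barrier is counted from the minimum at the reactant end of the path. For the closure the calculation gives a barrier of 41.1 kcal/mol in electronic energy above the minimum at the reactant end of the path at ωB97M-V/def2-TZVP//B3LYP-D3(BJ)/def2-SVP in the gas phase. Across the three methods applied to one geometry, the same saddle point gives a barrier in electronic energy above the minimum at the reactant end of the path in the gas phase of 41.4 kcal/mol at B3LYP-D3(BJ)/def2-SVP, 43.1 kcal/mol at M06-2X/def2-TZVP and 41.1 kcal/mol at ωB97M-V/def2-TZVP. For the ring against the open chain the calculation gives a reaction energy of 11.7 kcal/mol in electronic energy between the minima at the two ends of the path at ωB97M-V/def2-TZVP//B3LYP-D3(BJ)/def2-SVP in the gas phase.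

The verdicts can now be taken item by item. On the barrier, the blind forecast of 42.0 kcal/mol for the barrier in electronic energy above the minimum at the reactant end of the path at ωB97M-V/def2-TZVP//B3LYP-D3(BJ)/def2-SVP in the gas phase came out 0.9 kcal/mol too high, which counts as a hit. On the forming bond, the blind forecast of 1.90 Å for C9-O8 at the transition state came out 0.04 Å too short, which counts as a hit. On the place of the saddle point along the path, the blind forecast that the transition state would be late does not hold: the saddle point is central.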